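Notes to self, reading the drawing before anything else: `CC[SiH2:1][CH2:6]/[CH:3]=[CH:8]/C>>CC[SiH2:1][C@H:8](C)[CH:3]=[CH2:6]`. Si1 carries an ethyl group and two hydrogens, and its fourth bond goes to the methylene carbon C6. C6 is bonded to C3, C3 is double-bonded to C8, and C8 bears a methyl group and one hydrogen. On the right, Si1 sits on C8, and C6 is a terminal methylene carbon double-bonded to C3.

The step drawn here, read from left to right, is a 1,3-silyl shift of an allylsilane.

Bookkeeping from the drawing: Si1-C8 forms and Si1-C6 breaks. C6-C3 rises to a double bond and C3-C8 drops to a single bond. The ethyl group and both hydrogens stay on silicon from left to right. So the open questions are these. At the saddle point, how far is Si1 from each end of the three-carbon chain? Has one silicon-carbon bond come further than the other? What are the two carbon-carbon bonds doing meanwhile? Where does charge go? How high is the climb, and where does the step end?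

Geometry comes next. The optimised saddle point has Si1-C8 at 2.33 Å and Si1-C6 at 2.33 Å at the transition state. For scale, the two ends of the path give Si1-C6 measuring 1.90 Å at the reactant end of the path and Si1-C8 measuring 1.91 Å at the product end of the path.

Now the bonding. The charges are IAO charges and the bond orders are of Wiberg's kind, in the IAO basis, at B3LYP-D3(BJ)/def2-SVP. The two bonds to silicon come out with Si1-C8 with a bond order of 0.27 at the transition state and Si1-C6 with a bond order of 0.25. Within the chain, the calculation has C6-C3 with a bond order of 1.28 and C3-C8 with a bond order of 1.30. Counted as progress, Si1-C8 has made 28% of its change in bond order, and Si1-C6 has made 74% of its change in bond order. Si1-C6 is further along than Si1-C8 at the transition state. The two forming and breaking bonds have made 51% of their change in bond order on average at the transition state. This is a central transition state. The path has a single stage.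

On to charge, atom by atom. The silicon has Si1 with a charge of 0.79 e at the reactant end of the path and Si1 with a charge of 0.89 e at the transition state. The carbon receiving it has C8 with a charge of -0.14 e at the reactant end of the path and C8 with a charge of -0.27 e at the transition state. The carbon it leaves has C6 with a charge of -0.51 e at the reactant end of the path and C6 with a charge of -0.48 e at the transition state.

That leaves the energy questions. What follows is enthalpy at PBE0-D3(BJ)/def2-SVP on geometries from B3LYP-D3(BJ)/def2-SVP in the gas phase wherever nothing else is named, with each barrier counted from the minimum at the reactant end of the path. The climb comes out as a barrier of 47.7 kcal/mol in enthalpy above the minimum at the reactant end of the path at PBE0-D3(BJ)/def2-SVP//B3LYP-D3(BJ)/def2-SVP in the gas phase.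

Does a polar continuum move that height?

Going from the gas phase to the SMD (solvation model based on density) continuum model of acetonitrile at B3LYP-D3(BJ)/def2-SVP, in electronic energy, moves the barrier, counted from the reactant at its lowest located minimum, by 0.8 kcal/mol, which counts as about the same.

Last question, the end point: the step finishes with a reaction energy of 3.8 kcal/mol in enthalpy between the minima at the two ends of the path at PBE0-D3(BJ)/def2-SVP//B3LYP-D3(BJ)/def2-SVP in the gas phase.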